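Start with me at the reactant end of the path, and keep the whole step as drawn in front of you: `C[CH2:8][C@@:5]([O-:3])([O:7]C)[C:9](C)=[O:4]>>C[CH2:8][C@@:9](C)([C:5](=[O:3])[O:7]C)[O-:4]`. The step drawn here, read from left to right, is a 1,2-shift of a carbon group in the alkoxide adduct of an aliphatic 1,2-diketone, the migration step of the benzilic ester rearrangement.

What do you see on the left? C5 carries four groups: the negatively charged oxygen O3, the methoxy oxygen O7, the methylene carbon C8 of the ethyl group, and C9. C9 is the neighbouring carbonyl carbon; it holds a methyl group and a double bond to O4. Now look to the right. C9 carries four groups there: its methyl group, O4, C8 and C5. O4 bears the negative charge, and C5 is the carbon of an ester group, with a double bond to O3 and a single bond to O7. The bond between C5 and C9 stands on both sides of the arrow, so the ethyl group has crossed from one carbon to its neighbour. The methyl group on C9 and the methyl group on O7 stay where they are in the drawing.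

Count the changes with me. One bond forms, C8-C9, and one breaks, C5-C8. C9-O4 drops to a single bond, and O3-C5 rises to a double bond. You can see the formal negative charge on O3 on the left and on O4 on the right.

Now you need two conventions for everything that comes. The level is B3LYP-D3(BJ)/ma-def2-SVP (with p functions on hydrogen) in a conductor-like polarizable continuum model of water and the energies are given in electronic energy, unless something else is named; a barrier is counted from the minimum at the reactant end of the path; the geometries were optimised in that medium too. By bond order is meant the Wiberg bond order in the IAO basis, by charge the IAO charge. The path runs in one stage.

What are C8-C9 and C5-C8 at a point on the climb? In the calculation, at 26% of the stretch of the path in which the bonds change the electronic energy at B3LYP-D3(BJ)/ma-def2-SVP (with p functions on hydrogen) in a conductor-like polarizable continuum model of water is 15.7 kcal/mol above the minimum at the reactant end of the path, with C8-C9 at 2.30 Å (bond order 0.11), C5-C8 at 1.84 Å (0.68).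

Where does the transition state lie? The transition state comes at 44% of the stretch of the path in which the bonds change. Judged by how far the bond changes have come at the transition state, 43% on average (under 40% early, over 60% late), the transition state is central; the per cent of the stretch says where it lies on the way, which is another measure.

And how high is it? The climb comes out as a barrier of 20.2 kcal/mol in electronic energy above the minimum at the reactant end of the path at B3LYP-D3(BJ)/ma-def2-SVP (with p functions on hydrogen) in a conductor-like polarizable continuum model of water. Right beside it stands a barrier of 24.0 kcal/mol in electronic energy above the minimum at the reactant end of the path at ωB97M-V/def2-TZVP//B3LYP-D3(BJ)/ma-def2-SVP (with p functions on hydrogen) in a conductor-like polarizable continuum model of water.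

Now cross to the other side of the transition state and look at C8 once more, with C5 and C9 on either hand. The computed path has this: at 97% of the stretch of the path in which the bonds change the electronic energy at B3LYP-D3(BJ)/ma-def2-SVP (with p functions on hydrogen) in a conductor-like polarizable continuum model of water is 0.2 kcal/mol below the minimum at the reactant end of the path, with C8-C9 at 1.62 Å (bond order 0.88), C5-C8 at 2.34 Å (0.04). Note that the point at 97% of that stretch is not the path's end: its energy stands 7.4 kcal/mol above the minimum at the product end of the path. The step as a whole has a reaction energy of -7.6 kcal/mol in electronic energy between the minima at the two ends of the path at B3LYP-D3(BJ)/ma-def2-SVP (with p functions on hydrogen) in a conductor-like polarizable continuum model of water.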